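`FC(F)[N+:9]([BH3-:6])=[CH2:3]`

Notes to self, one saddle point, several numbers. Start with the drawing. N9 carries three groups: a difluoromethyl group, the boron B6 with its hydrogens, and the methylene end C3, joined to N9 by a double bond. N9 has the formal plus charge and B6 the formal minus. Among the hydrogens on B6, H6 is the one that moves. The step as drawn: `FC(F)[N+:9]([BH3-:6])=[CH2:3]>>FC(F)[N:9]([BH2:6])[CH3:3]`.

As drawn, from left to right, this step is a hydride shift from boron to carbon in the Lewis adduct of a borane and an imine. The step starts from the Lewis adduct of the borane and the imine, and the B-N bond stays; the saddle point and the path are computed here for that adduct alone, in the gas phase.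

Reading the two sides against each other: H6-C3 forms, B6-H6 breaks, and C3-N9 drops to a single bond. The product side has no formal charges left. What is open? How high is the saddle point between these two ends? Which number deserves the name "the barrier" once the kind of energy changes? From where is it counted? And where does the step lead?

One convention for these notes: unless the sentence names something else, read every energy as electronic energy at ωB97M-V/def2-TZVP on geometries from B3LYP-D3(BJ)/def2-SVP in the gas phase and every barrier as measured from the reactant at its lowest located minimum. Begin with the bare electronic energy, where the calculation puts the step at a barrier that comes to 23.1 kcal/mol in electronic energy above the reactant at its lowest located minimum at ωB97M-V/def2-TZVP//B3LYP-D3(BJ)/def2-SVP in the gas phase.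

Now one kind of energy at a time. With zero-point energy in the count, the step shows a barrier that comes to 22.0 kcal/mol in electronic energy with zero-point energy above the reactant at its lowest located minimum at ωB97M-V/def2-TZVP//B3LYP-D3(BJ)/def2-SVP in the gas phase. Enthalpy is the next rung, with a barrier that comes to 21.8 kcal/mol in enthalpy above the reactant at its lowest located minimum at ωB97M-V/def2-TZVP//B3LYP-D3(BJ)/def2-SVP in the gas phase. Free energy comes next, and the harmonic treatment brings a barrier that comes to 22.3 kcal/mol in free energy (harmonic, 1 atm) above the reactant at its lowest located minimum at ωB97M-V/def2-TZVP//B3LYP-D3(BJ)/def2-SVP in the gas phase. The same comparison also exists for the functional used on the geometries: going from electronic energy to free energy (harmonic, 1 atm) at B3LYP-D3(BJ)/def2-SVP in the gas phase moves the barrier, counted from the reactant at its lowest located minimum, by 0.8 kcal/mol: the two values count as about the same.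

The treatment of low modes after Grimme gives each vibration an entropy between that of a harmonic oscillator and that of a free rotor, nearer the rotor the softer the vibration, and it leaves zero-point energy and enthalpy harmonic. With that treatment the step has a barrier that comes to 22.2 kcal/mol in free energy (low modes after Grimme, 1 atm) above the reactant at its lowest located minimum at ωB97M-V/def2-TZVP//B3LYP-D3(BJ)/def2-SVP in the gas phase.

The standard state is the last thing to vary on this line. In the harmonic treatment, the other standard state brings a barrier that comes to 22.3 kcal/mol in free energy (harmonic, 1 M) above the reactant at its lowest located minimum at ωB97M-V/def2-TZVP//B3LYP-D3(BJ)/def2-SVP in the gas phase. With the low modes after Grimme, it brings a barrier that comes to 22.2 kcal/mol in free energy (low modes after Grimme, 1 M) above the reactant at its lowest located minimum at ωB97M-V/def2-TZVP//B3LYP-D3(BJ)/def2-SVP in the gas phase.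

From where is all this counted? Every barrier so far starts from the reactant at its lowest located minimum. The minimum at the reactant end of the path is a starting point of its own, and from there the step has a barrier that comes to 23.1 kcal/mol in electronic energy above the minimum at the reactant end of the path at ωB97M-V/def2-TZVP//B3LYP-D3(BJ)/def2-SVP in the gas phase.

Where does the step lead?

The step has a -39.5 kcal/mol reaction energy in electronic energy between the minima at the two ends of the path at ωB97M-V/def2-TZVP//B3LYP-D3(BJ)/def2-SVP in the gas phase.

The step shows a -38.8 kcal/mol reaction energy in electronic energy between the minima at the two ends of the path at B3LYP-D3(BJ)/def2-SVP in the gas phase.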